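How far along its path does the saddle point of this step lie, and where does that place the step among its like?

The path begins at its reactant end, before any bond has started to change, with both reactants intact: the amine borane `[BH3-][NH3+]` and the ketone `CC(=O)C(C)C`. The whole change as drawn, with labels on the reacting atoms, is `[BH3-:6][NH3+:9].CC(C)[C:1](C)=[O:5]>>[BH2:6][NH2:9].CC(C)[C@@H:1](C)[OH:5]`. As drawn, from left to right, this step is a transfer of two hydrogens from an amine borane to a carbonyl group.

Take the amine borane. Boron B6 and nitrogen N9 are joined by a single bond, and the drawing gives B6 a formal negative charge and N9 a formal positive charge. B6 carries three hydrogens, and H6 is the one that moves. N9 also carries three hydrogens, and H9 is the one that moves. The other two hydrogens on each atom stay in place and appear in the product `[BH2:6][NH2:9]`, in which B6 and N9 are both drawn uncharged. B6-N9 is drawn as a single line on both sides of the reaction.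

Now take the ketone. C1 is the carbonyl carbon and O5 is its oxygen, joined to it by a double bond. C1 also bears a methyl group and an isopropyl group, and O5 bears no other atom. The isopropyl group is attached to C1 through a carbon that carries two methyl groups and one hydrogen.

Four bonds to hydrogen change in this step. H6 moves from boron to carbon: B6-H6 breaks and H6-C1 forms. H9 moves from nitrogen to oxygen: H9-N9 breaks and H9-O5 forms. Two bonds therefore form and two break, all in the same step, and C1-O5 drops to a single bond. The second product is the alcohol `CC(C)[C@@H:1](C)[OH:5]`. Its carbon C1 bears the former H6, O5, the methyl group and the isopropyl group, which are four different groups, and the drawing fixes one configuration at that carbon. O5 now carries the former H9 as its hydroxyl hydrogen.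

How far a bond has come means the share that it has made of its change in Wiberg bond order between the path's two ends; energies are electronic, at B3LYP-D3(BJ)/def2-SVP, in the gas phase, counted from the complex of the two partners. 13.5 kcal/mol up to the saddle point, -10.0 kcal/mol from end to end of the path. At the saddle point H9-O5 measures 1.31 Å (bond order 0.34), H6-C1 measures 1.41 Å (bond order 0.40), H9-N9 measures 1.18 Å (bond order 0.56) and B6-H6 measures 1.36 Å (bond order 0.53). There the four forming and breaking bonds have come 39% of their way on the mean; in its class, 97 steps computed alike, the median is 38% and eight of ten lie between 35% and 41%: this step lies inside that span. These steps split at their median reaction energy, -15.3 kcal/mol: the more downhill half has its saddle points at a median of 38%, the other half at 39%: within a point of each other: in this class the two halves do not part; this step is of the less downhill half. Three classes computed alike, in the order of their median reaction energies, each with that median and with the median of how far the bonds have come at its saddle points: a 1,3-dipolar cycloaddition of an azomethine ylide to an alkyne, 123 steps: -67.2 kcal/mol, 21%; this step's class, 97 steps: -15.3 kcal/mol, 38%; an electrocyclic ring opening of a cyclobutenone to a vinylketene, 632 steps: -1.5 kcal/mol, 59%. On a next step of this step's class allow for 3 points to either side of the class's median: eight of ten or more of its steps lie within that.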